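Let us start with what the forecaster could see, and what not. It saw the drawn structures, the list of bonds that change, and the question. It saw no number of the calculation. You are in the same position for a moment, so look at the reactant `[H]/N=[C:8]1/[C@@H]2C[C@@H]2[CH2:5][O:2]1` and the product `[H]/N=[CH:8]/[C@@H]1C[C@@H]1[CH:5]=[O:2]`.

What do the drawings tell you? In the reactant, O2 sits in a five-membered ring between C8 and C5. C8 carries the imine nitrogen, and C5 carries H5. A cyclopropane is fused to this ring. In the product the five-membered ring is open. C8-O2 breaks, C5-H5 breaks, and C8-H5 forms. C5 ends as an aldehyde carbon, and O2-C5 rises to a double bond. H5 moves from one neighbour of O2 to the other, so the reacting atoms are C5, H5, C8 and O2, a ring of four atoms.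

How did the forecaster get from there to a barrier? The forecaster reasoned that a hydrogen transfer through four centres should have poor orbital overlap and a very large barrier. It thought that the imine nitrogen could take up electron density as the oxygen leaves. It reasoned that the hydrogen would arrive at a trigonal carbon, which should ease the transfer. The opening of the bicyclic frame was expected to help as well. The forecaster judged these aids to be small and settled on its barrier accordingly.

And the geometry? The forecaster pictured the hydrogen roughly midway between the two carbons. It expected the hydrogen to stand somewhat closer to C8, since it thought the carbon-oxygen bond would have to be largely broken before that carbon could bind it. With such a hydrogen position, and a step that it assumed to cost or yield hardly any energy, the forecaster concluded that the transition state would be central.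

Now to the calculation, geometry ahead of energy. Where is the hydrogen at the saddle point? On the side it comes from, you start with a C5-H5 distance of 1.10 Å at the reactant end of the path, and the optimised structure has a C5-H5 distance of 1.24 Å at the transition state. The forecast of 1.45 Å for C5-H5 came out 0.21 Å too long. On the side it goes to, the computed saddle point shows a C8-H5 distance of 1.83 Å, against a C8-H5 distance of 1.11 Å at the product end of the path. For this length, the blind forecast of 1.35 Å for C8-H5 at the transition state came out 0.48 Å too short.

What has the oxygen done meanwhile? The ring bond begins with a C8-O2 distance of 1.37 Å at the reactant end of the path and stands, at the saddle point, with a C8-O2 distance of 2.47 Å at the transition state.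

Lengths are one measure; bond orders are another. A word on definitions: the bond orders are of Wiberg's kind, in the IAO basis and the charges are IAO charges, at B3LYP-D3(BJ)/def2-SVP. By that measure, C8-O2 stands at 82% of its change in bond order at the transition state. For the two bonds to hydrogen, C5-H5 stands at 28% of its change in bond order, and C8-H5 stands at 16% of its change in bond order. As for the sequence, along the path C8-O2 changes before C5-H5, and along the path C8-O2 changes before C8-H5. The oxygen shows it in its charge too: you find O2 with a charge of -0.36 e at the reactant end of the path and O2 with a charge of -0.64 e at the transition state. How far along is the whole set? The three forming and breaking bonds have made 42% of their change in bond order on average. On the place of the saddle point along the path, the blind forecast that the transition state would be central holds: the saddle point is central.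

That leaves the height of the climb. The convention comes in here: energies are given in electronic energy at ωB97M-V/def2-TZVP//B3LYP-D3(BJ)/def2-SVP in the gas phase, unless something else is named, and a barrier is counted from the minimum at the reactant end of the path. Between the two ends, the calculation finds a reaction energy of 14.6 kcal/mol in electronic energy between the minima at the two ends of the path at ωB97M-V/def2-TZVP//B3LYP-D3(BJ)/def2-SVP in the gas phase. At this level, the step costs more energy than the forecaster assumed. For the climb itself you get a barrier in electronic energy above the minimum at the reactant end of the path at ωB97M-V/def2-TZVP//B3LYP-D3(BJ)/def2-SVP in the gas phase that comes to 93.0 kcal/mol. The blind forecast of 68.0 kcal/mol for the barrier in electronic energy above the minimum at the reactant end of the path at ωB97M-V/def2-TZVP//B3LYP-D3(BJ)/def2-SVP in the gas phase came out 25.0 kcal/mol too low.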